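`N#CC[C:8]#[N+:7][S-:6].CO[C@H](C)[CH:4]=[O:9]`

The bonds C8-C4 and S6-O9 have to be made in `N#CC[C:8]#[N+:7][S-:6].CO[C@H](C)[CH:4]=[O:9]>>CO[C@H](C)[C@H:4]1[C:8](CC#N)=[N:7][S:6][O:9]1`: what does each partner bring to them, and what becomes of the bonds already at those atoms?

As drawn, from left to right, this step is a 1,3-dipolar cycloaddition of a nitrile sulfide to a carbonyl group. This way round is one of two ways in which these two partners could add; calculation alone does not settle which way such partners take in an experiment.

The nitrile sulfide `N#CC[C:8]#[N+:7][S-:6]` has a chain of three atoms, C8, N7 and S6, with a formal positive charge on N7 and a formal negative charge on S6. C8 is joined to N7 by a triple bond and carries a cyanomethyl group. The partner `CO[C@H](C)[CH:4]=[O:9]` is an aldehyde: C4 is double-bonded to O9 and carries one hydrogen and a stereocentre bearing a methoxy group and a methyl group. The new bond C8-C4 joins the carbon end of the chain to the carbonyl carbon, and the new bond S6-O9 joins the sulfur end to the carbonyl oxygen. C4-O9 drops to a single bond, and C8-N7, triple in the reactant, is drawn double in the product `CO[C@H](C)[C@@H:4]1[O:9][S:6][N:7]=[C:8]1CC#N`. This product carries no formal charges and has a five-membered ring of C4, C8, N7, S6 and O9. C4 is drawn there as a new stereocentre, bearing its hydrogen.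

The geometries are those optimised in the gas phase, and a solvent model enters by single-point energies on them; each barrier stands above the separated molecules; the level is B3LYP-D3(BJ)/def2-SVP throughout, and the kind of energy is electronic. This step has a barrier of 3.8 kcal/mol in the gas phase and one of 6.7 kcal/mol in a conductor-like polarizable continuum model of toluene, a shift of +2.9 kcal/mol with the change of medium. Among the steps counted for the class, 52 in all, the barrier shifts by a median of +1.9 kcal/mol, in eight of ten steps by +1.2 kcal/mol to +2.7 kcal/mol; this step does not belong to those counted and lies above that span; the remark given above for this step is of the kind for which most steps were kept out of such counts. When a further step of the class is taken up, the estimate of the barrier in the conductor-like model of toluene is the value in the gas phase plus 1.9 kcal/mol, in most cases within 0.8 kcal/mol (so far does the span reach from its median); no error of a continuum model is in that margin, only the spread of the shift. With this step's own numbers the rule reads 3.8 kcal/mol plus 1.9 kcal/mol, or 5.7 kcal/mol; in the conductor-like model of toluene the calculation finds 6.7 kcal/mol, a distance of 1.0 kcal/mol, outside the margin; without the 1.9 kcal/mol of the rule the gap is 2.9 kcal/mol.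

How often such an estimate holds was counted on some computed cases of the class; for further cases it may hold less often.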